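How high is the barrier of the step `O=C[C:4]1=[CH:6][C@H:7](c2ccccc2)[N:8]=[N:5][CH2:2]1>>O=C[C:4](/[CH:6]=[CH:7]\c1ccccc1)=[CH2:2].[N:8]#[N:5]`, and which of the possible numbers carries that name? The reactant is a six-membered ring. The phenyl group sits on C7, which is bonded to N8. C2 is a methylene end bonded to N5, and N5 and N8 share a double bond. The aldehyde group sits on C4, and C4 shares the ring's carbon-carbon double bond with C6. Two bonds break, C7-N8 and C2-N5. Then C6-C4 drops to a single bond, C7-C6 and C4-C2 rise to double bonds, and N5-N8 rises to a triple bond. Dinitrogen leaves, and an open-chain diene remains that keeps the phenyl and aldehyde groups.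

The step drawn here, read from left to right, is a retro-Diels-Alder loss of dinitrogen from a 3,6-dihydropyridazine to a diene.

From the structures one would expect the developing p orbital at C7 to be benzylic and delocalized, and that should help the barrier. The forecaster reasoned that conjugation of the product would already be felt at the transition state. The forecaster argued that cleaving two sigma bonds in one pericyclic geometry would still cost distortion, so the barrier should not be negligible. The forecaster expected a downhill step because a nitrogen-nitrogen triple bond and a conjugated aryl diene would replace two carbon-nitrogen bonds and a weak nitrogen-nitrogen double bond.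

For the answer, the level is ωB97M-V/def2-TZVP//B3LYP-D3(BJ)/def2-SVP in the gas phase and the energies are given in electronic energy, unless something else is named; a barrier is counted from the reactant at its lowest located minimum. The calculation finds a 12.2 kcal/mol barrier in electronic energy above the reactant at its lowest located minimum at ωB97M-V/def2-TZVP//B3LYP-D3(BJ)/def2-SVP in the gas phase. Concerning the height of this climb, the blind forecast of 22.0 kcal/mol for the barrier in electronic energy above the reactant at its lowest located minimum at ωB97M-V/def2-TZVP//B3LYP-D3(BJ)/def2-SVP in the gas phase came out 9.8 kcal/mol too high.

Zero-point energy is the vibrational energy that a molecule keeps even in its lowest quantum state. With this term included, the saddle point stands at a 10.4 kcal/mol barrier in electronic energy with zero-point energy above the reactant at its lowest located minimum at ωB97M-V/def2-TZVP//B3LYP-D3(BJ)/def2-SVP in the gas phase. Passing to enthalpy yields a 10.5 kcal/mol barrier in enthalpy above the reactant at its lowest located minimum at ωB97M-V/def2-TZVP//B3LYP-D3(BJ)/def2-SVP in the gas phase. The harmonic treatment then gives an 11.1 kcal/mol barrier in free energy (harmonic, 1 atm) above the reactant at its lowest located minimum at ωB97M-V/def2-TZVP//B3LYP-D3(BJ)/def2-SVP in the gas phase. Changing the standard state brings an 11.1 kcal/mol barrier in free energy (harmonic, 1 M) above the reactant at its lowest located minimum at ωB97M-V/def2-TZVP//B3LYP-D3(BJ)/def2-SVP in the gas phase. Treating the low modes after Grimme gives a 10.7 kcal/mol barrier in free energy (low modes after Grimme, 1 atm) above the reactant at its lowest located minimum at ωB97M-V/def2-TZVP//B3LYP-D3(BJ)/def2-SVP in the gas phase. The matching entry for the other standard state is a 10.7 kcal/mol barrier in free energy (low modes after Grimme, 1 M) above the reactant at its lowest located minimum at ωB97M-V/def2-TZVP//B3LYP-D3(BJ)/def2-SVP in the gas phase.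

The count also has a second starting point, the minimum at the reactant end of the path. From there the climb comes to an 11.0 kcal/mol barrier in electronic energy above the minimum at the reactant end of the path at ωB97M-V/def2-TZVP//B3LYP-D3(BJ)/def2-SVP in the gas phase.

Last comes where the step leads. The path has a reaction energy of -38.7 kcal/mol in electronic energy between the minima at the two ends of the path at ωB97M-V/def2-TZVP//B3LYP-D3(BJ)/def2-SVP in the gas phase. The path also shows a reaction energy of -34.4 kcal/mol in electronic energy between the minima at the two ends of the path at B3LYP-D3(BJ)/def2-SVP in the gas phase. The products have a reaction energy of -35.9 kcal/mol in electronic energy between the separate, relaxed molecules of the two sides at ωB97M-V/def2-TZVP//B3LYP-D3(BJ)/def2-SVP in the gas phase. The blind forecast of -55.0 kcal/mol for the reaction energy in electronic energy between the separate, relaxed molecules of the two sides at ωB97M-V/def2-TZVP//B3LYP-D3(BJ)/def2-SVP in the gas phase came out 19.1 kcal/mol too low.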